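`N#CC[C:8]#[N+:5][S-:9].CS[CH:7]=[CH2:3]`

The question is what changing the group on C8 does to the barrier when `N#CC[C:8]#[N+:5][S-:9]` or `Fc1ccccc1[C:8]#[N+:5][S-:9]` adds to `[CH2:3]=[CH:7]SC`. In both reactions C8 of the nitrile sulfide carries the varied group, cyanomethyl in one member and 2-fluorophenyl in the other. C7 of the alkene bears the methylthio group, and C3 is its bare methylene end. C8-C7 forms, S9-C3 forms, C8-N5 drops to a double bond, and C7-C3 drops to a single bond. The changed group stands directly on C8, an atom that gains a bond.

From the structures one would expect the sulfur lone pair of the vinyl sulfide to lift its filled orbital. The forecaster reasoned that this filled orbital would meet the empty orbital of the dipole. It reasoned that the cyanomethyl group would pull that empty orbital down through the sigma bonds alone. It assumed that one methylene would insulate the cyano group, and that the linear dipole would have little conjugation to give up. The forecaster thought that the 2-fluorophenyl ring would stabilise the linear dipole by conjugation. Part of that conjugation should be lost on bending at C8. The ortho fluorine was thought to add a penalty near the forming C8-C7 bond. The forecaster concluded that the cyanomethyl member would have the lower barrier and guessed a gap of definite size.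

The level is ωB97M-V/def2-TZVP//B3LYP-D3(BJ)/def2-SVP in the gas phase and the energies are given in electronic energy, unless something else is named; a barrier is counted from the separated molecules. The blind forecast that the cyanomethyl member would have the lower barrier holds: the barrier in electronic energy above the separated molecules at ωB97M-V/def2-TZVP//B3LYP-D3(BJ)/def2-SVP in the gas phase for the 2-fluorophenyl member, 10.9 kcal/mol, is higher than that for the cyanomethyl member, 7.4 kcal/mol. On the size of the difference, the blind forecast of 2.0 kcal/mol for the gap by which the cyanomethyl member would lie below the other, both barriers taken in electronic energy above the separated molecules at ωB97M-V/def2-TZVP//B3LYP-D3(BJ)/def2-SVP in the gas phase, came out 1.5 kcal/mol too small, which counts as a hit. Between the two members, the barrier in electronic energy above the separated molecules at ωB97M-V/def2-TZVP//B3LYP-D3(BJ)/def2-SVP in the gas phase of the cyanomethyl member lies 3.5 kcal/mol below that of the 2-fluorophenyl member.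

Next come the two transition states. Charges are IAO charges and bond orders are Wiberg bond orders in the IAO basis, at B3LYP-D3(BJ)/def2-SVP. The transition state is early in both members. The changed group stands on C8, and the bond to ask about next is C8-C7, then S9-C3. The two members are about the same in the share of its change in bond order that C8-C7 has made, the share of its change in bond order that S9-C3 has made, the charge on C8 and the charge on C7, all at the transition state. At the transition state of the cyanomethyl member, S9-C3 and C8-C7 are about equally far along, and at the transition state of the 2-fluorophenyl member, S9-C3 and C8-C7 are about equally far along.

The two atoms of the sulfur-carbon bond carry charges of their own. The optimised structure of the cyanomethyl reaction has S9 with a charge of 0.04 e at the transition state of the cyanomethyl member and C3 with a charge of -0.29 e. The 2-fluorophenyl reaction shows S9 with a charge of 0.06 e at the transition state of the 2-fluorophenyl member and C3 with a charge of -0.27 e.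

Both reactions end in a closed ring of C8, N5, S9, C3 and C7. For the end of the step, the reaction energy in electronic energy between the separate, relaxed molecules of the two sides at ωB97M-V/def2-TZVP//B3LYP-D3(BJ)/def2-SVP in the gas phase for the 2-fluorophenyl member, -51.3 kcal/mol, is higher than that for the cyanomethyl member, -58.5 kcal/mol. Finally, the barrier in electronic energy above the separated molecules at B3LYP-D3(BJ)/def2-SVP in the gas phase for the cyanomethyl member, 2.1 kcal/mol, is lower than that for the 2-fluorophenyl member, 6.1 kcal/mol.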